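The question asks which bonds change in `CC(C)(C)[C:7]1=[CH:8][C@H:4]2O[C@@H:3]1[CH:5]=[CH:6]2>>CC(C)(C)[c:7]1[cH:8][cH:4]o[cH:3]1.[CH:6]#[CH:5]`, how high the barrier of that step stands, and how far it differs between the settings of the calculation.

Two bonds have to be broken, C4-C6 and C3-C5, and no bond has to be made between atoms that start apart. Every other change at the labelled carbons is a change of bond order. The reactant `CC(C)(C)[C:7]1=[CH:8][C@@H:4]2[CH:6]=[CH:5][C@H:3]1O2` is a bicycle with C3 and C4 as its bridgeheads, and three bridges link them. One bridge is the oxygen atom alone. A second is C5 and C6, joined by a double bond. The third is C7 and C8, also joined by a double bond, with the tert-butyl group on C7. C3 is bonded to C5 and C7, and C4 is bonded to C6 and C8. The six carbons C3, C5, C6, C4, C8 and C7 form a six-membered ring, and the oxygen spans it from C3 to C4, so each carbon bridge closes a five-membered ring with the oxygen.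

Now follow the cuts. C4-C6 and C3-C5 break, and the bridge of C5 and C6 leaves as ethyne, `[CH:6]#[CH:5]`. C5-C6 rises to a triple bond. Behind it stays the ring of the oxygen, C3, C7, C8 and C4, five atoms in all. C7-C3 rises to a double bond, C4-C8 rises to a double bond, and C8-C7 drops to a single bond. That ring is the furan `CC(C)(C)[c:7]1[cH:8][cH:4]o[cH:3]1`, with the tert-butyl group on C7, next to C3. The oxygen keeps its bonds to C3 and C4, and no bond to the tert-butyl group changes. The reactant holds two double bonds; the products hold two double bonds in the furan and one triple bond in the ethyne. Read backwards, the step is the addition of ethyne across C3 and C4 of the furan, the two carbons beside its oxygen. One saddle point connects the bicycle with this pair of products, and its height comes next.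

Each number in a solvent rests on single points at the gas-phase geometries, in electronic energy at B3LYP-D3(BJ)/def2-SVP, and is set against the gas phase; the barrier is counted from the minimum at the reactant end of the path; up to 0.5 kcal/mol counts as about the same. For the loss of ethyne from the bicycle, the calculation finds a barrier of 37.4 kcal/mol in the gas phase. In acetonitrile the conductor-like model raises the barrier by 0.3 kcal/mol and SMD raises it by 1.2 kcal/mol: the first counts as about the same as in the gas phase. In toluene the conductor-like model raises the barrier by 0.2 kcal/mol and SMD raises it by 1.5 kcal/mol: the first counts as about the same as in the gas phase. Between the two solvents in the conductor-like model the barrier differs by 0.1 kcal/mol, which counts as about the same. By charge is meant the IAO charge. The labelled atoms are, as drawn, the bridgehead carbons C3 and C4 and the bridge carbons C5, C6, C7 and C8, and the bonds that change at them are C4-C6, C3-C5, C4-C8, C7-C3, C5-C6 and C8-C7. The labelled atoms bear about as much charge, whatever its sign, at the transition state as at the reactant end of the path. Of every 100 steps computed alike whose labelled atoms bear about as much charge, signs aside, at the transition state, acetonitrile in the conductor-like model lowers the barrier in 51, leaves it about the same in 33 and raises it in 16: this step is one of the 33 with about the same barrier; in SMD acetonitrile raises this step's barrier.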